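`N#C[C:5]1=[CH:3]CCC1=O.C[C:8](=[O:10])[O:7][OH:9]>>N#C[C@:5]12C(=O)CC[C@H:3]1[O:9]2.C[C:8]([OH:10])=[O:7]`

`C[C:5]1=[CH:3]CCC1=O.C[C:8](=[O:10])[O:7][OH:9]>>C[C@@:5]12C(=O)CC[C@@H:3]1[O:9]2.C[C:8]([OH:10])=[O:7]`

Read from left to right, both reactions drawn here are of one class: each is an epoxidation of an alkene by a peracid (the Prilezhaev reaction).

The single change between the two structures: the cyano member has a cyano group on C5, and the methyl member has a methyl group on that atom. Each alkene partner is a cyclopentenone, a five-membered ring ketone. Its ring double bond is C5-C3: C5 is joined directly to the carbonyl carbon, while C3 carries one hydrogen and is joined to a ring methylene. The oxidant in both reactions is peracetic acid, with O10 as the carbonyl oxygen on C8, O7 on C8, O9 on O7, and H9 on O9. For both members, C5-O9 and C3-O9 form, O9-O7 breaks, O9-H9 breaks, and H9-O10 forms. C5-C3 drops to a single bond. O7-C8 rises to a double bond. C8-O10 drops to a single bond. The changed group therefore sits directly on an atom that gains a bond to the transferred oxygen. Products in both cases: an epoxide, a three-membered ring of C5, C3 and O9 fused to the cyclopentanone, with the cyano or methyl group on C5, plus acetic acid.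

A barrier means, for both members, the height above the separated molecules; two barriers that lie 1.0 kcal/mol or less apart count as too close to call; the barriers are given in electronic energy, in the gas phase; the energies at both levels rest on the geometries optimised at B3LYP-D3(BJ)/def2-SVP.

For the cyano member the barrier at B3LYP-D3(BJ)/def2-SVP is 15.1 kcal/mol, for the methyl member it is 12.5 kcal/mol: the methyl member has the lower barrier, by 2.6 kcal/mol.

At B3LYP-D3(BJ)/def2-TZVP the barrier is 18.3 kcal/mol for the cyano member and 15.1 kcal/mol for the methyl member; between the two lies a gap of 3.2 kcal/mol, the methyl member being the lower.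

From B3LYP-D3(BJ)/def2-SVP to B3LYP-D3(BJ)/def2-TZVP the cyano member's barrier moves by +3.2 kcal/mol and the methyl member's by +2.6 kcal/mol: the gap (the methyl member's barrier less the cyano member's) goes from -2.6 kcal/mol to -3.2 kcal/mol and so moves by 0.6 kcal/mol.

Over 551 counted pairs, made of 404 reactions of this class, barriers move by 1.8 kcal/mol in the median, gaps by 0.5 kcal/mol, each taken without its sign; in eight of ten pairs the gap moves by 1.0 kcal/mol at most; counted over the 390 pairs whose gap is called at B3LYP-D3(BJ)/def2-SVP: the same order at B3LYP-D3(BJ)/def2-TZVP in 355, the other order in none, too close to call in 35; this pair is among those counted.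

Where a further pair of the class comes in, take the gap at B3LYP-D3(BJ)/def2-SVP as the estimate of the gap at B3LYP-D3(BJ)/def2-TZVP, usually to within 1.0 kcal/mol; a single barrier is another matter: its median move, 1.8 kcal/mol, is at least twice the gap's, 0.5 kcal/mol; these numbers leave aside how near either level comes to the truth.

Here the gap moves by 0.6 kcal/mol, which is within the allowance of 1.0 kcal/mol; the order of the two holds, with the methyl member the lower at B3LYP-D3(BJ)/def2-SVP as at B3LYP-D3(BJ)/def2-TZVP.

How often such an estimate holds was counted on some computed cases of the class; for further cases it may hold less often.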